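Start with what you can read off the drawing: `FC(F)[C:4]#[N+:7][CH2-:2].Fc1cc(F)cc([C:1]#[N:3])c1>>Fc1cc(F)cc([C:1]2=[N:3][CH2:2][N:7]=[C:4]2C(F)F)c1`. On the left, C4 carries a difluoromethyl group and is joined by a triple bond to N7, which bears a formal positive charge. N7 in turn holds C2, a methylene end with a formal negative charge. In the other partner, C1 and N3 make up a cyano group, and C1 sits on a benzene ring with two fluorine atoms. So what has to happen? As drawn, from left to right, this step is a 1,3-dipolar cycloaddition of a nitrile ylide to a cyano group. Two bonds form, C4-C1 and C2-N3. C1-N3 and C4-N7 are each drawn triple on the left and double on the right. The product holds a five-membered ring. The difluoromethyl group stays on C4 and the benzene ring stays on C1.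

Now the questions. How high is the pass on the way to that ring? And if you keep the same structures and change only the method, what happens to that one number? You will meet several figures for a single saddle point, so you need to know which one is being quoted. Begin with the terms: here the level is ωB97M-V/def2-TZVP//B3LYP-D3(BJ)/def2-SVP in the gas phase, energies are told in electronic energy and a barrier is measured from the complex of the two partners, save where something else is named. For this saddle point the calculation finds a barrier that comes to 12.5 kcal/mol in electronic energy above the complex of the two partners at ωB97M-V/def2-TZVP//B3LYP-D3(BJ)/def2-SVP in the gas phase.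

Now the level of theory. Keep the geometries and swap the level: what do you get? In the calculation, level after level on the same structures (the saddle point and the minima on both sides, from B3LYP-D3(BJ)/def2-SVP), the barrier in electronic energy above the complex of the two partners in the gas phase reads 11.6 kcal/mol at B3LYP-D3(BJ)/def2-SVP, 10.2 kcal/mol at PBE0-D3(BJ)/def2-SVP, 12.9 kcal/mol at ωB97X-D/6-311+G(d,p) and 12.5 kcal/mol at ωB97M-V/def2-TZVP. Take the level that produced the geometries as your reference. Going from B3LYP-D3(BJ)/def2-SVP to PBE0-D3(BJ)/def2-SVP//B3LYP-D3(BJ)/def2-SVP, in electronic energy in the gas phase, lowers the barrier, counted from the complex of the two partners, by 1.4 kcal/mol. Against that same reference, going from B3LYP-D3(BJ)/def2-SVP to ωB97X-D/6-311+G(d,p)//B3LYP-D3(BJ)/def2-SVP, in electronic energy in the gas phase, raises the barrier, counted from the complex of the two partners, by 1.3 kcal/mol.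

Where does all this lead? Look at the two ends of the path. The step shows a reaction energy that comes to -57.5 kcal/mol in electronic energy between the minima at the two ends of the path at B3LYP-D3(BJ)/def2-SVP in the gas phase. The same step shows a reaction energy that comes to -60.9 kcal/mol in electronic energy between the minima at the two ends of the path at ωB97M-V/def2-TZVP//B3LYP-D3(BJ)/def2-SVP in the gas phase.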